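`CO[C:6]1([NH2:4])C[C:1]1(C)C.[NH:8]=[CH2:9]`

Study notes on one step. The forecaster thought of an ene reaction at first sight, with the C1-C6 bond of the three-membered ring in the role of a carbon-carbon double bond.

The structures first. Here partner A is `CO[C:6]1([NH2:4])C[C:1]1(C)C`, which bears C1, N4, H4 and C6, and partner B is `[CH2:9]=[NH:8]`, which bears N8 and C9. The ring of partner A holds C1, C6 and a methylene carbon. C6 bears the methoxy group and the amino group with N4, and C1 bears two methyl groups. Two bonds break, C1-C6 and N4-H4, and two form, C9-H4 and C1-N8. In the product C6-N4 rises to a double bond, C9-N8 drops to a single bond, and the three-membered ring is gone. At the transition state the reacting atoms form a ring of six atoms: C1, C6, N4, H4, C9 and N8.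

The forecaster mistakenly reasoned that the two lone-pair donors on C6 would stabilize the electron density left there as C1-C6 stretches, whereas such donors stabilize positive character on the carbon that bears them. Following that picture, it reasoned that the two methyl groups on C1 would stabilize positive character there while the bond to N8 is still long. Ring opening should therefore run ahead of carbon-nitrogen bond formation. The forecaster judged that losing the ring and trading a weak ring bond and an N4-H4 bond for a strong carbon-nitrogen bond and a carbon-hydrogen bond would make the step clearly exothermic. It expected the barrier to stay down on that account. A C1-C6 distance beyond a normal bond should go with a C1-N8 distance that is still long. The forecaster concluded that the transition state would be central because one coordinate would be advanced and the other would not.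

Now the calculation, energies to begin with. Convention for these notes: barriers are counted from the complex of the two partners; unless something else is named they are given in electronic energy, in the gas phase, at ωB97M-V/def2-TZVP//B3LYP-D3(BJ)/def2-SVP. What does it cost to reach the saddle point? Splitting the cost by partner, the 56.5 kcal/mol of electronic energy to distort partner A, the 9.1 kcal/mol of electronic energy to distort partner B and the electronic interaction energy of -23.9 kcal/mol between them add up to the barrier of 41.7 kcal/mol in electronic energy above the separated molecules at B3LYP-D3(BJ)/def2-SVP in the gas phase. How high is the step on the reference scale? The calculation has a barrier in electronic energy above the complex of the two partners at ωB97M-V/def2-TZVP//B3LYP-D3(BJ)/def2-SVP in the gas phase that comes to 60.2 kcal/mol, and the blind forecast of 21.0 kcal/mol for the barrier in electronic energy above the complex of the two partners at ωB97M-V/def2-TZVP//B3LYP-D3(BJ)/def2-SVP in the gas phase lies 39.2 kcal/mol under the calculated value.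

Next, the motion at the top. The path has a single stage, and the saddle point has a single imaginary frequency of 938i cm-1. Of the stretching of the four forming and breaking bonds in the imaginary mode, C9-H4 makes up 58%; of the stretching of the four forming and breaking bonds in the imaginary mode, N4-H4 makes up 40%.

What about the lengths? Take the ring bond, with C1-C6 at 1.51 Å at the reactant end of the path and C1-C6 at 2.20 Å at the transition state. The forecast of 2.15 Å for C1-C6 is 0.05 Å shorter than the calculated value and counts as a hit. For the new carbon-nitrogen bond, the optimised structures have C1-N8 at 2.22 Å and C1-N8 at 1.46 Å at the product end of the path. The blind forecast of 2.25 Å for C1-N8 at the transition state is 0.03 Å longer than the calculated value and counts as a hit. H4 stands between its two neighbours with N4-H4 at 1.19 Å and C9-H4 at 1.51 Å.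

That leaves the question of how far each bond has come, and a note on terms belongs here: charges are IAO charges and bond orders are Wiberg bond orders in the IAO basis, at B3LYP-D3(BJ)/def2-SVP. C1-C6 has covered 71% of the way to its product bond order at the transition state, and C1-N8 has covered 40% of the way to its product bond order. N4-H4 has covered 38% of the way to its product bond order, and C9-H4 has covered 34% of the way to its product bond order. The four forming and breaking bonds have made 46% of their change in bond order on average. On the overall look of the saddle point, the blind forecast that the transition state would be central holds: the transition state is central.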